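The forecaster thought the six-membered ring with its four nitrogen atoms would want electrons. The step as drawn is `C[c:4]1[n:8][n:2][cH:3][n:11][n:9]1.CO/[CH:7]=[CH:6]/[N+](=O)[O-]>>CO[C@@H:7]1[C@:4]2(C)[N:8]=[N:2][C@@H:3]([N:11]=[N:9]2)[C@H:6]1[N+](=O)[O-]`. As drawn, from left to right, this step is a Diels-Alder reaction of an azine with an alkene. Partner A is `C[c:4]1[n:8][n:2][cH:3][n:11][n:9]1`, which bears N2, C3, C4, N8, N9 and N11, and partner B is `CO/[CH:7]=[CH:6]/[N+](=O)[O-]`, which bears C6 and C7.

What must change? C3 and C4 stand opposite each other in the ring, with the hydrogen on C3 and the methyl group on C4. C7 carries the methoxy group and C6 carries the nitro group. Two bonds form, C4-C7 and C3-C6. In the product N8-N2 and N9-N11 are double bonds, and C7-C6 is a single bond.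

Which new bond should be the shorter one? The forecaster reasoned that the methoxy group on C7 would push density through the double bond onto C6. It reasoned that the nitro group on C6 would pull density toward itself as well. It mistook C7 for the nucleophilic carbon, which in this alkene is C6, and so concluded that C6 would be reluctant to bond. The forecaster expected this supposed bias of the alkene to outweigh the methyl group on C4. It expected a transition state with C4-C7 short and C3-C6 long.

How high should the climb be? The forecaster assumed that the methoxy group would supply the donation that the ring would need. It reasoned that the nitro group would work against this donation and that the methyl group would add slightly to the barrier.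

What should the transition state look like? The forecaster pictured a short C4-C7, a long C3-C6 and a ring only partly changed. It concluded that the transition state would be central overall.

Now to the calculation, and to the lengths. The saddle point carries a single imaginary frequency of 519i cm-1. Along the path the bonds change in one stage. The optimised structure has a C4-C7 distance of 2.28 Å at the transition state. The forecast of 2.10 Å for C4-C7 proved 0.18 Å too short. The other forming bond comes in with a C3-C6 distance of 1.94 Å. For that bond, the forecast of 2.65 Å for C3-C6 proved 0.71 Å too long. Of the stretching of the two forming bonds in the imaginary mode, C3-C6 makes up 70%.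

Bond orders are Wiberg bond orders in the IAO basis and charges are IAO charges, at B3LYP-D3(BJ)/def2-SVP. How far have the bonds come at the saddle point? The forming bonds stand at a C4-C7 bond order of 0.28 at the transition state and a C3-C6 bond order of 0.49. The nitrogen-nitrogen bonds of partner A show an N9-N11 bond order of 1.62 and an N8-N2 bond order of 1.60. The alkene bond of partner B has a C7-C6 bond order of 1.30. C4-C7 has covered 32% of the way to its product bond order, and C3-C6 has covered 52% of the way to its product bond order. The two forming bonds have made 42% of their change in bond order on average, with a synchronicity of 0.76 at the transition state. At the transition state, C4-C7 is less advanced than C3-C6. As to the look of the saddle point, the blind forecast that the transition state would be central holds: the transition state is central.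

Which way does charge pass between the partners? Partner B has given up 0.14 e of charge at the transition state, and partner A has taken up 0.14 e of charge at the transition state. The frontier orbitals offer a gap of 4.4 eV from the HOMO of partner A to the LUMO of partner B at B3LYP-D3(BJ)/def2-SVP and a gap of 4.6 eV from the HOMO of partner B to the LUMO of partner A at B3LYP-D3(BJ)/def2-SVP.

What does the climb cost? For the energies, the level is ωB97M-V/def2-TZVP//B3LYP-D3(BJ)/def2-SVP in the gas phase, the energies are given in enthalpy and a barrier is counted from the separated molecules, unless something else is named. The step as a whole carries a -14.1 kcal/mol reaction energy in enthalpy between the separate, relaxed molecules of the two sides at ωB97M-V/def2-TZVP//B3LYP-D3(BJ)/def2-SVP in the gas phase. Bending the partners into the saddle-point geometry is the next item. The electronic distortion energy of partner B at B3LYP-D3(BJ)/def2-SVP in the gas phase, 14.5 kcal/mol, is smaller than that of partner A, 23.0 kcal/mol. Against this stands an electronic interaction energy of -21.8 kcal/mol between the two distorted partners at the transition state at B3LYP-D3(BJ)/def2-SVP in the gas phase. In electronic energy, the calculation arrives at a 15.8 kcal/mol barrier in electronic energy above the separated molecules at B3LYP-D3(BJ)/def2-SVP in the gas phase. The climb in enthalpy comes out as a 22.1 kcal/mol barrier in enthalpy above the separated molecules at ωB97M-V/def2-TZVP//B3LYP-D3(BJ)/def2-SVP in the gas phase. The blind forecast of 18.0 kcal/mol for the barrier in enthalpy above the separated molecules at ωB97M-V/def2-TZVP//B3LYP-D3(BJ)/def2-SVP in the gas phase proved 4.1 kcal/mol too low.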